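The forecaster could see the drawn structures and the bonds that change, and it could see no number from the calculation. The step as drawn is `c1(n[c:3](cc(Cc2c(cccc2F)F)n1)[Cl:1])Nc1ccc(C#N)cc1.c1cc[n-:9]c1>>c1(Nc2ccc(cc2)C#N)nc(Cc2c(F)cccc2F)c[c:3](n1)-[n:9]1cccc1.[Cl-:1]`. On the left, C3 of the pyrimidine ring carries Cl1, and N9 of the pyrrolide carries the negative charge. On the right, N9 is bonded to C3, and the chloride stands apart with the charge. The anilino group with its cyano group and the difluorobenzyl group stay on the ring as drawn. As drawn, the step is an attack by an anion at an aromatic carbon that carries a halogen.

The forecaster reasoned that charge arriving at C3 could spread onto both ring nitrogens. It thought the pyrrolide a moderate nucleophile, with its own charge spread over its ring. The forecaster judged chloride a good leaving group. The forecaster reasoned that the attack must pay for disturbing the ring, so N9 should stand fairly close to C3 at the transition state. The C3-Cl1 bond was expected to be stretched clearly past its normal length at that same point. The forecaster thought the attraction between the two partners must be partly given up at the transition state, and that this should add to the cost of the step. The moderate strength of the nucleophile should add to that cost as well.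

Both energies and geometries were produced by a neural network potential, OrbMol v2. Throughout what follows, gas-phase free energy (low modes treated after Grimme, at 298 K and 1 atm) is meant, counted from the partners' complex, unless noted. The step itself comes out with a barrier of 8.3 kcal/mol. The blind forecast of 11.0 kcal/mol for the barrier proved 2.7 kcal/mol too high. The step also carries a -42.6 kcal/mol reaction energy between the path's two minima, the products lying together as one complex. The barrier rests on a single initial conformer.

Turning to the bonds, bond orders (Wiberg) and charges come from GFN2-xTB. The saddle point shows a C3-N9 bond order of 0.30 in the transition structure and a C3-Cl1 bond order of 0.93. As for where the charge sits, the pyrrolide has given up charge at the transition state, and the substrate has taken up charge at the transition state. On the N9 side, the optimised structures show a C3-N9 length of 1.39 Å at the product end of the path, beside a C3-N9 length of 2.16 Å at the saddle point. The forecast of 1.85 Å for C3-N9 ended up 0.31 Å too short. At Cl1 the computation returns a C3-Cl1 separation of 1.74 Å at the reactant end of the path, beside C3-Cl1 measuring 1.76 Å in the transition state. The guess of 2.10 Å for C3-Cl1 was 0.34 Å too long. The potential mimics ωB97M-V/def2-TZVPD. The energy of the saddle point was lowered by three tenths of a kcal/mol, to match DFT on like steps.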